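Propyl member: `[N-:5]=[N+:4]=[O:9].CCC/[CH:6]=[CH:7]\C>>CCC[C@@H:6]1[O:9][N:4]=[N:5][C@@H:7]1C`. Cyanomethyl member: `[N-:5]=[N+:4]=[O:9].C/[CH:7]=[CH:6]\CC#N>>C[C@@H:7]1[N:5]=[N:4][O:9][C@@H:6]1CC#N`. The two reactions shown share their class: either one, taken from left to right as drawn, is a 1,3-dipolar cycloaddition of nitrous oxide to an alkene.

One change only: where the propyl member has a propyl group on C6, the cyanomethyl member has a cyanomethyl group on C6, its cyano group joined to C6 through a methylene carbon. Left-hand side, both members: nitrous oxide, the chain N5, N4, O9 with formal charges on N5 and N4, plus an alkene with its double bond between C6 and C7 and a methyl group on C7. Right-hand side, both members: one uncharged molecule, a five-membered ring of C6, O9, N4, N5 and C7. New in the ring are O9-C6 and N5-C7, so two bonds form. C6-C7 drops to a single bond, and O9-N4 drops to a single bond. The changed group sits directly on C6, an atom whose bonds change: on an alkene carbon on the left, on the ring carbon bonded to O9 on the right.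

The four reaction energies are electronic energies, computed for the gas phase; at neither level is a structure relaxed again: reactants and products stand as optimised at B3LYP-D3(BJ)/def2-SVP; which member has the lower, that is the more negative, reaction energy is said only for differences above 1.0 kcal/mol; one definition serves both members: right-hand side less left-hand side, taken between the separate, relaxed molecules of the two sides. At B3LYP/def2-SVP, -5.4 kcal/mol is computed as the reaction energy of the propyl member, -3.7 kcal/mol as that of the cyanomethyl member, so that the propyl member lies 1.7 kcal/mol lower. Taken at B3LYP-D3(BJ)/def2-SVP, the reaction energy is -9.3 kcal/mol in the propyl member's case and -8.9 kcal/mol in the cyanomethyl member's: a difference of 0.4 kcal/mol, too close to call. The difference, the cyanomethyl member's reaction energy less the propyl member's, is what a formal exchange would cost or give: the cyanomethyl member's reaction forwards together with the propyl member's backwards. On going from B3LYP/def2-SVP to B3LYP-D3(BJ)/def2-SVP the reaction energy of the propyl member shifts by -3.9 kcal/mol, the one of the cyanomethyl member by -5.2 kcal/mol; the difference between the two changes by 1.3 kcal/mol, from +1.7 kcal/mol to +0.4 kcal/mol. For this class the count runs over 245 pairs, which draw on 216 reactions: a pair's difference changes by a median of 0.5 kcal/mol, against 4.9 kcal/mol for a reaction energy alone, both as sizes; in eight pairs out of ten the change is 0.9 kcal/mol or less; of 181 pairs with a lower member at B3LYP/def2-SVP, that member is still the lower at B3LYP-D3(BJ)/def2-SVP in 165, the other one in none, and the call is too close in 16; the pairs counted for the class include this pair. On a further pair from this class, take the difference as it stands at B3LYP/def2-SVP and use that value at B3LYP-D3(BJ)/def2-SVP: eight pairs out of ten stay within 0.9 kcal/mol; the lower member stays the lower in 165 of 181 pairs that can be ranked; for a single reaction energy the median shift is 4.9 kcal/mol: at least twice a difference's 0.5 kcal/mol; agreement between the two settings is counted; the accuracy of either level is a separate matter. This pair: a change of 1.3 kcal/mol in the difference, outside the 0.9 kcal/mol that covers eight pairs in ten; and a ranking is possible at B3LYP/def2-SVP (the propyl member lower) but not at B3LYP-D3(BJ)/def2-SVP.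

How often such an estimate holds was counted on some computed cases of the class; for further cases it may hold less often.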